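Let us stand at the reactant end of the path, with every bond still as drawn. On the board we have `[CH3:2][c:6]1[n:1][cH:3][o:10][cH:9]1`, a five-membered ring of three carbons, one nitrogen and one oxygen, with a methyl group on C6. The methyl carbon is C2, and H2 is one of its hydrogens. Going round the ring from C6 we meet N1, then C3, then O10, then C9, and C9 is joined back to C6.

The product is `[CH2:9]1[C:6](=[N:1][CH:3]=[O:10])[CH2:2]1`. Here C2, C6 and C9 make a three-membered ring, the former H2 sits on C9, and the chain from N1 through C3 to O10 hangs off C6 as an open arm ending in a formyl group.

Now we list what has to happen. C9-O10 breaks, and the five-membered ring is gone. C2-H2 breaks and C9-H2 forms, so the hydrogen moves from the methyl carbon to the old ring carbon. C2-C9 forms and closes the small ring. That makes two bonds that break and two that form, all in the same step.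

The questions we write beside the drawing are these. Do the four bonds change together or one after the other? Where on the path does the transition state lie? How high is the climb?

Two conventions go up in the corner so that we can read the numbers. On the bonds, the charges are IAO charges and the bond orders are of Wiberg's kind, in the IAO basis. On the energies, what follows is electronic energy at B3LYP-D3(BJ)/def2-SVP in the gas phase wherever nothing else is named, with each barrier counted from the minimum at the reactant end of the path.

We start walking, and we look at the oxygen end of the ring and at the distance between the methyl group and C9. The calculation finds that at 1% of the stretch of the path in which the bonds change the electronic energy at B3LYP-D3(BJ)/def2-SVP in the gas phase is 25.9 kcal/mol above the minimum at the reactant end of the path, with C9-H2 at 2.64 Å (bond order 0.00), C2-C9 at 2.51 Å (0.01), C2-H2 at 1.10 Å (0.96), C9-O10 at 1.72 Å (0.87).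

What to watch next is the sequence, with the ring opening on one side and the hydrogen on the other. As for that, along the path C9-O10 changes before C9-H2. For the carbon-carbon closure, along the path C2-C9 lags behind C9-O10.

Where is the top? In the computed path the transition state lies at 77% of the stretch of the path in which the bonds change. The climb to it comes out as a 93.9 kcal/mol barrier in electronic energy above the minimum at the reactant end of the path at B3LYP-D3(BJ)/def2-SVP in the gas phase. A second energy evaluation on the same geometries yields a 93.3 kcal/mol barrier in electronic energy above the minimum at the reactant end of the path at ωB97M-V/def2-TZVP//B3LYP-D3(BJ)/def2-SVP in the gas phase.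

Now we go on to the far end of the stretch. There we ask where H2 sits, how long the new ring bond still is, and how far the oxygen has drawn away from C9. The answer for the molecule there is that at 100% of the stretch of the path in which the bonds change the electronic energy at B3LYP-D3(BJ)/def2-SVP in the gas phase is 61.0 kcal/mol above the minimum at the reactant end of the path, with C9-H2 at 1.10 Å (bond order 0.92), C2-C9 at 1.80 Å (0.80), C2-H2 at 2.02 Å (0.01), C9-O10 at 2.81 Å (0.02).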